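The forecaster pictured one cyclic event on seeing the step `O(c1nc2c(c(ccn2[C@@H:2]2CCC[C@H:1]2[O:8][C:5](C)=[O:6])=O)c(N)n1)[C@H]1CC[C@H](C)CC1>>C[C:5](=[O:8])[OH:6].C[C@H]1CC[C@H](Oc2nc(N)c3c(=O)ccn(c3n2)[C:2]2=[CH:1]CCC2)CC1`.

The reaction is a loss of acetic acid from an acetate.

Which atoms take part? The acetate sits on C1 of a cyclopentane ring, and the neighbouring C2 bears H2 and a ring nitrogen of a fused heterocycle. As drawn, O6-H2 forms, and O8-C1 and C2-H2 break. C5-O6 drops to a single bond, C5-O8 becomes a double bond and C1-C2 becomes a double bond. The products are acetic acid and the ring alkene.

How would the bonds share the work at the saddle point? The forecaster expected O6 to reach across and take H2 from C2 as O8-C1 broke. It reasoned that neighbouring groups on a cyclopentane would need little twisting to reach the cyclic arrangement. It expected the break of O8-C1 to run ahead of the proton transfer. The forecaster reasoned that C1 would carry some cationic character and that the acetate unit would carry a partial negative charge. It thought that a secondary centre at C1 should favour this. It argued that the electron-poor ring on C2 should destabilise positive charge at C1. It reasoned that the same group should make H2 more acidic and ease its removal. The forecaster concluded that these effects would roughly offset one another. The proton transfer was thought to stand slightly further on than in a plain secondary acetate.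

And the lengths? The forecaster expected O8-C1 to be strongly stretched from its normal value. It pictured H2 roughly evenly shared between C2 and O6.

How high would the barrier be? The forecaster judged that it should compare with the barrier of an unactivated ester.

Structures and energies stem from OrbMol v2 (a neural network potential). The potential stands in for ωB97M-V in def2-TZVPD. The electronic energies were corrected by a small network taught on related steps at the potential's target DFT level. For everything below, numbers mean gas-phase electronic energy, counted from the minimum on the reactant side.

How high is the step? The calculation arrives at a barrier that comes to 49.8 kcal/mol, and the blind forecast of 46.0 kcal/mol for the barrier was 3.8 kcal/mol too low. Next comes an 8.5 kcal/mol reaction energy between the minima at either end, with the products together as one complex. The barrier rests on a single starting conformer.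

What of the bonds to C5 and the bond between C1 and C2? Wiberg bond orders are those of GFN2-xTB. The saddle point shows a bond order of 1.42 for C5-O6 at the saddle, a bond order of 1.47 for C5-O8 and a bond order of 1.31 for C1-C2.

Where does H2 stand on the oxygen side? The optimised structure has O6-H2 at 1.26 Å at the saddle with a bond order of 0.39 for O6-H2. For comparison, the calculation returns O6-H2 measuring 0.98 Å at the path's product end.

Now O8-C1. The transition state carries a bond order of 0.37 for O8-C1. The optimised structures show O8-C1 at 1.44 Å at the reactant end and O8-C1 at 1.93 Å at the saddle. The guess of 2.15 Å for O8-C1 ended up 0.22 Å too long.

There remains C2-H2. Here the computation gives a bond order of 0.41 for C2-H2. The computed geometries show C2-H2 at 1.08 Å at the path's reactant end and C2-H2 at 1.37 Å in the transition structure. The guess of 1.30 Å for C2-H2 ended up 0.07 Å too short. Zero-point energy is missing from the electronic energies, and a hydrogen moves in this step.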